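Take nothing on trust, and start with the drawing. The reaction as drawn is `C=C/[CH:9]=[N+:8](/C)[O-:2].[CH2:6]=[S:5]>>C=C[C@H:9]1[N:8](C)[O:2][CH2:6][S:5]1`. On the left, C9 carries a vinyl group and one hydrogen and stands in a double bond to N8. N8 carries a methyl group and the formal positive charge, and O2, bonded to N8, carries the formal negative charge. The partner is bare: C6 is a methylene end, and S5 sits on it through a double bond, with no further group on either atom.

The step drawn here, read from left to right, is a 1,3-dipolar cycloaddition of a nitrone to a thiocarbonyl group.

Two bonds form, C9-S5 and O2-C6. C9-N8 drops to a single bond, and S5-C6 drops to a single bond. Read round the product, the atoms run C9, N8, O2, C6, S5 and back to C9. The vinyl group stays on C9 outside that ring, the methyl group stays on N8, and neither formal charge is left. No atom leaves and no hydrogen moves.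

Two terms need fixing, and nothing is taken for granted here. By bond order is meant the Wiberg bond order in the IAO basis, by charge the IAO charge. Energies need the same care. Barriers are counted from the complex of the two partners; unless something else is named they are given in electronic energy, in the gas phase, at B3LYP-D3(BJ)/def2-SVP.

Where do the pairs C9 and S5, O2 and C6 stand on the way up? At 26% of the stretch of the path in which the bonds change the electronic energy at B3LYP-D3(BJ)/def2-SVP in the gas phase is 2.0 kcal/mol above the complex of the two partners, with C9-S5 at 2.73 Å (bond order 0.18), O2-C6 at 2.04 Å (0.35).

And the transition state: where does it lie? The transition state lies at 36% of the stretch of the path in which the bonds change. How far have the bond changes come at that place? Judged by how far the bond changes have come at the transition state, 32% on average (under 40% early, over 60% late), the transition state is early; the per cent of the stretch says where it lies on the way, which is another measure.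

How high does it stand, and what does a second level of theory give? The calculation gives a barrier in electronic energy above the complex of the two partners at B3LYP-D3(BJ)/def2-SVP in the gas phase that comes to 2.3 kcal/mol. Right beside it stands a barrier in electronic energy above the complex of the two partners at ωB97M-V/def2-TZVP//B3LYP-D3(BJ)/def2-SVP in the gas phase that comes to 2.7 kcal/mol.

Past the transition state, what has become of C9 and S5, and of O2 and C6? At 77% of the stretch of the path in which the bonds change the electronic energy at B3LYP-D3(BJ)/def2-SVP in the gas phase is 6.4 kcal/mol below the complex of the two partners, with C9-S5 at 2.27 Å (bond order 0.63), O2-C6 at 1.50 Å (0.87). The point at 77% of that stretch is not the path's end: its energy stands 8.4 kcal/mol above the minimum at the product end of the path. For the whole step the calculation arrives at a reaction energy of -14.8 kcal/mol in electronic energy between the minima at the two ends of the path at B3LYP-D3(BJ)/def2-SVP in the gas phase.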